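Start with what the drawing shows. The reactant `C1[O:2][C@H:8]1[C:7]#[C:4][C:6]#[CH:9]` is an epoxide whose ring carbon C8 carries a four-carbon diyne chain. O2 sits in the three-membered ring, bonded to C8 and to an unlabelled methylene carbon. From C8 the chain runs through C7, C4 and C6 out to C9, and C9 is the terminal alkyne carbon with one hydrogen on it. The product `C1[O:2][CH:9]=[C:6]=[C:4]=[C:7]=[CH:8]1` is a seven-membered ring in which O2 is attached to C9, and the five carbons from C8 to C9 are drawn with four consecutive double bonds.

The bookkeeping is short. C9-O2 forms. C8-O2 breaks. The methylene carbon keeps both of its ring neighbours throughout, so it stays outside the set of reacting atoms, and those atoms make a ring of six at the transition state. In the drawing the triple bonds C9-C6 and C4-C7 become double bonds, while the single bonds C6-C4 and C7-C8 become double bonds as well.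

Now what one would guess from the structures alone. The forecaster reasoned that the oxygen has to cross the whole chain to reach the terminal carbon. It therefore expected the cleavage at the epoxide carbon to run ahead of the closure at the chain end. The forecaster pictured a single transition state with two recognizable stages, cleavage and then closure. The forecaster judged the cyclic cumulene product to be costly, so it expected a transition state close to the product. It also expected the reshaping of two alkynes into a small ring to make the barrier high.

Conventions, noted once so I do not have to look them up again: the level is B3LYP-D3(BJ)/def2-SVP in the gas phase and the energies are given in electronic energy, unless something else is named; a barrier is counted from the minimum at the reactant end of the path. Also, by bond order is meant the Wiberg bond order in the IAO basis.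

Walking the path from the reactant end, the thing to watch is the pair of carbon-oxygen contacts. At a first stop, 26% into the stretch of the path in which the bonds change, the electronic energy at B3LYP-D3(BJ)/def2-SVP in the gas phase stands at 69.5 kcal/mol above the minimum at the reactant end of the path; C9-O2 is 2.23 Å long (bond order 0.19), C8-O2 is 1.78 Å long (0.66).

Where is the top? The calculation places the transition state comes at 40% of the stretch of the path in which the bonds change. There, at the transition state, C8-O2 is further along than C9-O2. On the position of the saddle point: the blind forecast that the transition state would be late does not hold: judged by how far the bond changes have come, the transition state is early.

How high is it? The path's own level gives a barrier of 72.0 kcal/mol in electronic energy above the minimum at the reactant end of the path at B3LYP-D3(BJ)/def2-SVP in the gas phase. A single-point check on the same geometries gives a barrier of 75.8 kcal/mol in electronic energy above the minimum at the reactant end of the path at ωB97M-V/def2-TZVP//B3LYP-D3(BJ)/def2-SVP in the gas phase. On the height: the blind forecast of 45.0 kcal/mol for the barrier in electronic energy above the minimum at the reactant end of the path at B3LYP-D3(BJ)/def2-SVP in the gas phase came out 27.0 kcal/mol too low.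

Beyond the top, look at the same two contacts again, now on the product side. At this stop, 74% into the stretch of the path in which the bonds change, the electronic energy at B3LYP-D3(BJ)/def2-SVP in the gas phase stands at 57.4 kcal/mol above the minimum at the reactant end of the path; C9-O2 is 1.66 Å long (bond order 0.83), C8-O2 is 2.16 Å long (0.18).

Which carbon-oxygen bond moves when? The calculation finds that C8-O2 is half changed at 41% of the stretch of the path in which the bonds change, and that C9-O2 is half changed at 60% of that stretch. On the sequence: the blind forecast that C8-O2 would change before C9-O2 along the path holds: along the path C8-O2 changes before C9-O2.

What is left is the overall shape of the path. On that: the forecast that the path would run in two stages does not hold: the path has a single stage.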